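`C/[CH:6]=[N+:4](/C)[O-:5].c1coc(C[C:2]#[CH:7])n1`

What does swapping the fluoro group for an oxazol-2-yl group do to this ring closure?

Begin with the ring of five atoms in which the bonds change: C6, N4, O5, C7 and C2. As drawn, the oxazol-2-yl reaction is `C/[CH:6]=[N+:4](/C)[O-:5].c1coc(C[C:2]#[CH:7])n1>>C[C@H:6]1[N:4](C)[O:5][CH:7]=[C:2]1Cc1ncco1`, and the fluoro reaction is `C/[CH:6]=[N+:4](/C)[O-:5].FC[C:2]#[CH:7]>>C[C@H:6]1[N:4](C)[O:5][CH:7]=[C:2]1CF`. Read the left side of each. One molecule is the same in both, `C/[CH:6]=[N+:4](/C)[O-:5]`. C6 is doubly bonded to N4, N4 carries a positive formal charge and a methyl group, and O5 on N4 carries the negative formal charge. C6 bears the other methyl group. The second molecule is `c1coc(C[C:2]#[CH:7])n1` in one reaction and `FC[C:2]#[CH:7]` in the other, each with a triple bond between C2 and C7, and C7 is the terminal carbon.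

Now the right side. C6 joins C2 and O5 joins C7, so two new bonds form and a five-membered ring closes. C6-N4 drops to a single bond, and C2-C7 is drawn as a double bond in the product.

Where is the change? C2 carries a methylene carbon, and the varied group stands on that methylene. The group is one carbon removed from C2, an atom that gains a bond, and it stands outside the ring. Two questions are open. How high is the barrier in each member? And how far has each new bond come at the transition state?

The setting, unless another is named: electronic energy, ωB97M-V/def2-TZVP//B3LYP-D3(BJ)/def2-SVP, the gas phase, with a barrier measured from the separated molecules. For the barrier, from the fluoro member to the oxazol-2-yl member the barrier in electronic energy above the separated molecules at ωB97M-V/def2-TZVP//B3LYP-D3(BJ)/def2-SVP in the gas phase goes up by 2.2 kcal/mol, from 11.2 kcal/mol to 13.4 kcal/mol.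

Now to each transition state. The bond orders are of Wiberg's kind, in the IAO basis, at B3LYP-D3(BJ)/def2-SVP. The bond to look at is C6-C2, which ends on C2, the ring atom that carries the methylene. Then comes O5-C7, which ends on C7. How far has each come in the two members, and how evenly? The two members are about the same in the mean share of their change in bond order that the two forming bonds have made, the share of its change in bond order that C6-C2 has made, the share of its change in bond order that O5-C7 has made and the synchronicity, all at the transition state. Along the path, the transition state is early in both members. Within the fluoro member, at the transition state of the fluoro member, O5-C7 and C6-C2 are about equally far along.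

Where does the step end? On the right of each drawing stands the ring with C2-C7 as its double bond, and the reaction energy in electronic energy between the separate, relaxed molecules of the two sides at ωB97M-V/def2-TZVP//B3LYP-D3(BJ)/def2-SVP in the gas phase for the fluoro member, -50.8 kcal/mol, is lower than that for the oxazol-2-yl member, -49.0 kcal/mol.

A second pair of barriers belongs beside the first, and the barrier in electronic energy above the separated molecules at B3LYP-D3(BJ)/def2-SVP in the gas phase for the oxazol-2-yl member, 7.7 kcal/mol, is higher than that for the fluoro member, 5.6 kcal/mol.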